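`C/[N:6]=[N+:7](\C)[N-:9]C(=O)C(F)F.Br[C:4]#[CH:8]>>C[N:6]1[N:7](C)[N:9](C(=O)C(F)F)[C:4](Br)=[CH:8]1`

`C/[N:6]=[N+:7](\C)[N-:9]C(=O)C(F)F.C[C:4]#[CH:8]>>C[N:6]1[N:7](C)[N:9](C(=O)C(F)F)[C:4](C)=[CH:8]1`

As drawn, from left to right, either reaction is a 1,3-dipolar cycloaddition of an azimine to an alkyne.

The single change between the two structures stands on C4 of the alkyne: the bromo member has a bromine atom there, the methyl member a methyl group. The alkyne of the bromo member is bromoethyne, that of the methyl member propyne; in each, C4 is triply bonded to C8, and C8 carries a hydrogen. The azimine is the same molecule in both members, an open chain of three nitrogens. N6 carries a methyl group and is doubly bonded to N7, which carries a second methyl group and a formal positive charge. N9 has the formal negative charge and bears the difluoroacetyl group. In both reactions two bonds form, N6-C8 and N9-C4, joining the ends of the nitrogen chain to the two alkyne carbons. N6-N7 drops to a single bond, and C8-C4, triple in the alkyne, is double in the product. The changed group sits directly on a reacting atom, at one end of a new bond. Each product is a neutral five-membered ring of N6, N7, N9, C4 and C8, and it keeps every substituent in place.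

All barriers here come from one level, B3LYP-D3(BJ)/def2-SVP, in the gas phase; gaps of 1.0 kcal/mol or less are left uncalled; each structure is optimised at B3LYP-D3(BJ)/def2-SVP, and the harmonic frequencies are computed on it at the same level; the two barriers have the same kind of zero: the separated molecules; to get the zero-point-corrected energy, the harmonic vibrations' zero-point energy is added to the electronic energy.

The bromo member's barrier stands at 7.1 kcal/mol and the methyl member's at 5.5 kcal/mol in electronic energy; between the two lies a gap of 1.6 kcal/mol, the methyl member being the lower.

For the bromo member the barrier in the zero-point-corrected energy is 7.7 kcal/mol, for the methyl member it is 6.7 kcal/mol; the gap, 1.0 kcal/mol, is too close to call.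

The change from electronic energy to the zero-point-corrected energy moves the bromo member's barrier by +0.6 kcal/mol and the methyl member's by +1.2 kcal/mol; with its sign, as the methyl member's barrier less the bromo member's, the gap reads -1.6 kcal/mol and then -1.0 kcal/mol: a move of 0.6 kcal/mol.

Over 532 counted pairs, made of 359 reactions of this class, a gap moves by 0.2 kcal/mol in the median where a barrier moves by 0.9 kcal/mol (sizes alone), and by 0.3 kcal/mol or less in eight pairs of ten; of the 355 pairs whose gap is called in electronic energy, the order in the zero-point-corrected energy is the same in 342, the reverse in none and too close to call in 13; this pair is among those counted.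

With a further pair of the class in view, carry the gap over from electronic energy to the zero-point-corrected energy unchanged and allow 0.3 kcal/mol, which covers eight cases of ten; a barrier by itself moves by 0.9 kcal/mol in the median, at least twice as far as a gap (0.2 kcal/mol); these numbers leave aside how near the harmonic treatment comes to the truth.

This pair's gap moves by 0.6 kcal/mol, beyond the allowance of 0.3 kcal/mol; the order of the two is called in electronic energy and too close to call in the zero-point-corrected energy.

How often such an estimate holds was counted on some computed cases of the class; for further cases it may hold less often.

Outside that comparison, on the same geometries, the more reliable ωB97M-V/def2-TZVP gives electronic barriers of 13.2 kcal/mol for the bromo member and 12.6 kcal/mol for the methyl member. By those values the two barriers are too close to rank.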